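In the drawn reaction, `CC(C)(C)C[C:8]#[CH:3].C1CO[BH:5]O1>>CC(C)(C)C/[CH:8]=[CH:3]/[B:5]1OCCO1`, the reacting atoms of the alkyne and the borane can be read off directly. The triple bond joins C3 and C8. C3 is the terminal carbon and carries a single hydrogen of its own; C8 carries a methylene group, and that methylene group carries a tert-butyl group. B5 stands between two ring oxygens and bears one further substituent, the hydrogen H5. The product on the right has B5 on C3 and the former H5 on C8, with a double bond between C3 and C8 and the ring at boron intact. Two bonds form, C3-B5 and C8-H5, and one breaks, B5-H5.

The step drawn here, read from left to right, is a hydroboration of an alkyne by a free monomeric borane, boron and hydrogen adding to one side over four centres.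

Partner A is `[CH:3]#[C:8]CC(C)(C)C`, which bears C3 and C8, and partner B is `[BH:5]1OCCO1`, which bears H5 and B5. In what follows, charges are IAO charges and bond orders are Wiberg bond orders in the IAO basis, at B3LYP-D3(BJ)/def2-SVP. Three questions stay open from the drawings alone. How far has each of the three bonds moved at the saddle point? Which partner gives up electrons to the other? And what does the step cost, overall and in bending each partner into shape?

The optimised transition state has 1.73 Å for C3-B5 and 1.71 Å for C8-H5 and 1.27 Å for B5-H5 at the transition state. The breaking bond starts from B5-H5 measuring 1.20 Å at the reactant end of the path. The forming bonds end with C3-B5 measuring 1.54 Å at the product end of the path and C8-H5 measuring 1.10 Å. Which of the two new bonds has come further? At the transition state, C3-B5 is further along than C8-H5, and the bond order of C3-B5 at the transition state, 0.57, is larger than that of C8-H5, 0.16. On the common scale of progress, C3-B5 has covered 55% of the way to its product bond order at the transition state, and C8-H5 has covered 17% of the way to its product bond order. For the breaking bond, B5-H5 has covered 30% of the way to its product bond order. Where does the structure lie between the two ends? The three forming and breaking bonds have made 34% of their change in bond order on average, and the saddle point is early. Does the path pass through an intermediate? The path runs in one stage, with a synchronicity of 0.69 at the transition state. The motion across the saddle point offers a second view of the same atoms. The structure has a single imaginary frequency of 661i cm-1, and of the stretching of the three forming and breaking bonds in the imaginary mode, C8-H5 makes up 84%.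

Turning to the electrons, the question is which molecule supplies them. Partner A has given up 0.25 e of charge at the transition state, and partner B has taken up 0.25 e of charge at the transition state. The frontier orbitals offer two possible pairings. Of these, the gap from the HOMO of partner B to the LUMO of partner A at B3LYP-D3(BJ)/def2-SVP, 8.7 eV, is larger than the gap from the HOMO of partner A to the LUMO of partner B at B3LYP-D3(BJ)/def2-SVP, 8.1 eV.

The remaining question is the energy of the climb. Unless the sentence names something else, read every energy as electronic energy at ωB97M-V/def2-TZVP on geometries from B3LYP-D3(BJ)/def2-SVP in the gas phase and every barrier as measured from the separated molecules. For the saddle point the calculation gives a 32.6 kcal/mol barrier at ωB97M-V/def2-TZVP//B3LYP-D3(BJ)/def2-SVP in the gas phase, in electronic energy, above the separated molecules. The cost of bending each molecule can be set apart from the attraction between the bent pair. Which partner pays the greater price? The electronic distortion energy of partner A at B3LYP-D3(BJ)/def2-SVP in the gas phase, 10.3 kcal/mol, is smaller than that of partner B, 29.1 kcal/mol. The 10.3 kcal/mol of electronic energy to distort partner A, the 29.1 kcal/mol of electronic energy to distort partner B and the electronic interaction energy of -8.9 kcal/mol between them add up to the barrier of 30.5 kcal/mol in electronic energy above the separated molecules at B3LYP-D3(BJ)/def2-SVP in the gas phase. Where does the step end? The calculation places its end at a -47.8 kcal/mol reaction energy at ωB97M-V/def2-TZVP//B3LYP-D3(BJ)/def2-SVP in the gas phase, in electronic energy, between the separate, relaxed molecules of the two sides.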